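Student: How close can a forecast from the drawn structures alone come to the barrier and the transition state of this step?

Tutor: Begin with what the forecaster could see, and what it could not. It could see the drawn structures, the bonds that change, the level, the medium and what was asked. It could see no number of the calculation. The step is drawn like this: `CC[C:2]#[N+:6][CH2-:9].FC(F)(F)c1ccc([C:7]#[CH:5])cc1>>CC[C:2]1=[N:6][CH2:9][CH:5]=[C:7]1c1ccc(C(F)(F)F)cc1`. The step drawn here, read from left to right, is a 1,3-dipolar cycloaddition of a nitrile ylide to an alkyne. Partner A is `[CH2-:9][N+:6]#[C:2]CC`, which bears C2, N6 and C9, and partner B is `[CH:5]#[C:7]c1ccc(C(F)(F)F)cc1`, which bears C5 and C7. Two bonds form, C2-C7 and C9-C5. The product holds a five-membered ring with one nitrogen in it. C2 carries the ethyl group, C7 carries the aryl ring with its trifluoromethyl group, and C5 carries a hydrogen. C9 is the methylene end of partner A.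

From these structures the forecaster reasoned that partner A was a bent and highly nucleophilic dipole. It pictured the electron density of that dipole sitting mainly on C9, probably mistakenly, since the more nucleophilic end of a bent nitrile ylide is usually the nitrile carbon, here C2. The forecaster thought the trifluoromethyl group would pull the empty orbital of the alkyne down and make partner B a better acceptor. On that picture, the main interaction should be donation from C9 into the alkyne. C9 should attach to the unsubstituted terminal carbon C5. The forecaster argued that electron density building at C7 would then spread into the aryl ring. The forecaster expected a pronounced asynchrony from this, with C9-C5 clearly shorter than C2-C7 at the saddle point. The forecaster judged nitrile ylides to be among the most reactive dipoles and expected an alkyne with an acceptor group to be a good match for one. It expected a barrier to suit that match. The saddle point should come early, with long forming bonds and with both partners only slightly bent away from their ground shapes.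

Now the calculation takes over. The saddle point has a single imaginary frequency of 311i cm-1. Of the stretching of the two forming bonds in the imaginary mode, C2-C7 makes up 23%. Along the path the bonds change in one stage.

Start with the bond joining the carbon that bears the ethyl group to the carbon that bears the aryl ring. The optimised structure has C2-C7 at 2.52 Å at the transition state, and the forecast of 2.60 Å for C2-C7 came out 0.08 Å too long, which counts as a hit. The methylene end shows C9-C5 at 2.46 Å. The forecast of 2.20 Å for C9-C5 came out 0.26 Å too short. The two forming bonds are thus closer in length than the forecast of a pronounced asynchrony had them. In the finished ring the same two bonds stand as C2-C7 at 1.50 Å at the product end of the path and C9-C5 at 1.50 Å.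

How far have these bonds come by then? Bond orders are Wiberg bond orders in the IAO basis and charges are IAO charges, at B3LYP-D3(BJ)/def2-SVP. Read that way, the saddle point carries C2-C7 with a bond order of 0.15 at the transition state and C9-C5 with a bond order of 0.22. Inside the partners, the same point has C7-C5 with a bond order of 2.61 and C9-N6 with a bond order of 1.42. Measured from one end of the path to the other, C2-C7 has made 14% of its change in bond order, and C9-C5 has made 22% of its change in bond order. The two forming bonds have made 18% of their change in bond order on average. The blind forecast that the transition state would be early holds: the saddle point is early.

That leaves the energies. Unless something else is named, an energy here is an electronic energy at ωB97M-V/def2-TZVP on geometries from B3LYP-D3(BJ)/def2-SVP in the gas phase and a barrier is counted from the complex of the two partners. Begin with the frontier orbitals, where a gap of 3.6 eV from the HOMO of partner A to the LUMO of partner B at B3LYP-D3(BJ)/def2-SVP stands beside a gap of 6.9 eV from the HOMO of partner B to the LUMO of partner A at B3LYP-D3(BJ)/def2-SVP. The partners also pay to change shape: the electronic distortion energy of partner B at B3LYP-D3(BJ)/def2-SVP in the gas phase, 4.7 kcal/mol, is smaller than that of partner A, 10.3 kcal/mol. That cost meets the attraction between the partners, and the 10.3 kcal/mol of electronic energy to distort partner A, the 4.7 kcal/mol of electronic energy to distort partner B and the electronic interaction energy of -12.5 kcal/mol between them add up to the barrier of 2.5 kcal/mol in electronic energy above the separated molecules at B3LYP-D3(BJ)/def2-SVP in the gas phase. Once the ring is closed, the whole step stands at a -90.9 kcal/mol reaction energy in electronic energy between the minima at the two ends of the path at ωB97M-V/def2-TZVP//B3LYP-D3(BJ)/def2-SVP in the gas phase. For the step itself, the calculation arrives at a barrier of 11.0 kcal/mol in electronic energy above the complex of the two partners at ωB97M-V/def2-TZVP//B3LYP-D3(BJ)/def2-SVP in the gas phase. The blind forecast of 9.0 kcal/mol for the barrier in electronic energy above the complex of the two partners at ωB97M-V/def2-TZVP//B3LYP-D3(BJ)/def2-SVP in the gas phase came out 2.0 kcal/mol too low, which counts as a hit.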